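Which bonds have to be made and broken in `C/C(c1ccccn1)=[C:6]1\[CH2:9][C:1](=O)[O:8]1>>CC(c1ccccn1)=[C:6]=[CH2:9].O=[C:1]=[O:8]`?

As drawn, from left to right, this step is a loss of carbon dioxide from a 4-alkylidene beta-lactone to an allene.

Two bonds break, C9-C1 and O8-C6, and both belong to the four-membered ring of the reactant, whose members are C6, C9, C1 and O8. No bond forms between two atoms that stand apart on the left-hand side. The two remaining ring bonds change as drawn instead: C9-C6 rises to a double bond, and C1-O8 rises to a double bond.

The left-hand side is one molecule, `C/C(=[C:6]1\[CH2:9][C:1](=O)[O:8]1)c1ccccn1`. C1 is the carbonyl carbon of the lactone, and O8 is its ring oxygen. C9 is a methylene carbon, with two hydrogens on it. C6 carries the alkylidene double bond, and the alkylidene carbon bears a methyl group and a pyridine ring, attached through the ring carbon next to the nitrogen.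

The right-hand side is two molecules. The allene `[CH2:9]=[C:6]=C(C)c1ccccn1` has C6 as its central carbon and C9 as its methylene end. The other molecule, carbon dioxide, `O=[C:1]=[O:8]`, has C1 as its carbon and O8 as one of its two oxygens, the other being the carbonyl oxygen of the lactone.

Both reaction energies are taken between the separate, relaxed molecules of the two sides, the reactant side's energy being taken off the product side's; geometries, harmonic frequencies and energies are all computed at B3LYP-D3(BJ)/def2-SVP in the gas phase; in this class one molecule becomes two. For this step the calculation gives a reaction energy of 1.3 kcal/mol in electronic energy and of -2.0 kcal/mol with zero-point energy: its correction is -3.3 kcal/mol. Zero-point energy is what vibrations hold even at absolute zero; where one molecule splits, some of its vibrations turn into translation and rotation of the two parts, which takes from the product side's zero-point energy. Whatever the class, over 8,144 computed steps in which one molecule becomes two, the largest with 24 non-hydrogen atoms, the correction has a median of -3.8 kcal/mol, and four in five lie between -5.0 kcal/mol and -2.4 kcal/mol; for a step whose class is not counted, that gives: electronic reaction energy less 3.8 kcal/mol, margin 1.4 kcal/mol. In this one class 60 steps are counted: median correction -3.1 kcal/mol, four fifths of them between -3.3 kcal/mol and -2.9 kcal/mol; this step's own correction lies at the lower end of that range. The class's rule gives a further step's reaction energy with zero-point energy as its electronic reaction energy less 3.1 kcal/mol, give or take 0.2 kcal/mol, that range's farthest reach from its median; the margins told here describe the correction's spread, not the reaction energy's accuracy. Worked on this step, the rule by the count of molecules gives -2.5 kcal/mol; computed: -2.0 kcal/mol; 0.5 kcal/mol apart, inside the count's margin of 1.4 kcal/mol. The class's rule on this step: 1.3 kcal/mol less 3.1 kcal/mol gives -1.8 kcal/mol, 0.2 kcal/mol from the computed -2.0 kcal/mol, inside the class's margin of 0.2 kcal/mol; here the class's rule comes nearer.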